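I start from the drawing: `C=C[N:8]=[N+:3]=[N-:2].C/[CH:5]=[CH:1]/CO>>C=C[N:8]1[N:3]=[N:2][C@@H:1](CO)[C@@H:5]1C`. Two molecules meet here, and I take the azide to begin with. N8 carries a vinyl group and is bonded to N3, the central nitrogen of the chain. N3 is bonded to N2, the terminal nitrogen, and N2 carries no group at all. N3 has the formal plus charge and N2 the formal minus charge.

Now the other partner. C5 and C1 share the double bond, and each of them holds one hydrogen. C5 carries a methyl group. C1 carries a hydroxymethyl group, whose oxygen sits one carbon away from C1.

As drawn, from left to right, this step is a 1,3-dipolar cycloaddition of an azide to an alkene.

Now the product as drawn. N8 ends up bonded to C5, and N2 ends up bonded to C1. That closes a ring of five atoms: N8, N3, N2, C1 and C5. Two bonds form, N8-C5 and N2-C1. N8-N3 drops to a single bond, and C5-C1 drops to a single bond. The vinyl group stays on N8, the methyl group stays on C5 and the hydroxymethyl group stays on C1. The product is drawn with defined stereocentres at C1 and C5, and the formal charges are gone.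

That is all the drawing gives me. I need numbers now, and I fix their terms. Here the level is B3LYP-D3(BJ)/def2-SVP in the gas phase, energies are told in electronic energy and a barrier is measured from the complex of the two partners, save where something else is named. Bond orders are Wiberg bond orders in the IAO basis.

I begin with the place of the summit. Where on the path does the transition state lie? 42% of the stretch of the path in which the bonds change lies before the transition state. The bonds to look at there are N8-C5 and N2-C1. At 42% of the stretch of the path in which the bonds change, the electronic energy at B3LYP-D3(BJ)/def2-SVP in the gas phase is 18.1 kcal/mol above the complex of the two partners, with N8-C5 at 2.20 Å (bond order 0.29), N2-C1 at 2.15 Å (0.35).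

How far have the two forming bonds come at the transition state? Early or late is judged here by the bond orders: on average the two forming bonds have come 33% of their way at the transition state (early under 40%, late over 60%), which makes it early; the place on the way, in per cent of the stretch, is a second measure.

How high is the barrier? The calculation gives a barrier of 18.1 kcal/mol at B3LYP-D3(BJ)/def2-SVP in the gas phase, in electronic energy, above the complex of the two partners. Beside it stands a barrier of 23.8 kcal/mol at ωB97M-V/def2-TZVP//B3LYP-D3(BJ)/def2-SVP in the gas phase, in electronic energy, above the complex of the two partners.

The path runs in one stage.

Then I look again at N8-C5 and N2-C1. At 99% of the stretch of the path in which the bonds change, the electronic energy at B3LYP-D3(BJ)/def2-SVP in the gas phase is 15.6 kcal/mol below the complex of the two partners, with N8-C5 at 1.62 Å (bond order 0.87), N2-C1 at 1.53 Å (0.95). From the point at 99% of that stretch the energy has 8.9 kcal/mol yet to fall to the minimum at the product end of the path. In the calculation the step has a reaction energy of -24.5 kcal/mol at B3LYP-D3(BJ)/def2-SVP in the gas phase, in electronic energy, between the minima at the two ends of the path.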